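`CC(C)/[CH:8]=[S+:3]/[O-:9].NC(=O)[CH:6]=[CH2:7]>>CC(C)[C@H:8]1[S:3][O:9][CH2:7][C@@H:6]1C(N)=O`

`CC(C)/[CH:8]=[S+:3]/[O-:9].O=C[CH:6]=[CH2:7]>>CC(C)[C@H:8]1[S:3][O:9][CH2:7][C@@H:6]1C=O`

The pair shown is made of two reactions of a single class: from left to right as drawn, a 1,3-dipolar cycloaddition of a sulfine (a thiocarbonyl oxide) to an alkene each time.

The carbamoyl member carries a carbamoyl group on C6 where the formyl member carries a formyl group, and that is the one change between the two. Each group is bonded to C6 through its carbonyl carbon; the carbamoyl group has an amino group on that carbon, the formyl group a hydrogen. On the left-hand side of each member stand two separate molecules. One is the sulfine, the same in both: C8 carries an isopropyl group and a hydrogen and is double-bonded to S3, and S3 holds O9, with a formal positive charge on S3 and a formal negative charge on O9. The other is a terminal alkene, with C6 double-bonded to the methylene carbon C7. On the right-hand side stands one molecule, a five-membered ring running C8, S3, O9, C7, C6 and back to C8, with the formal charges gone. Two bonds are new in both members: C8-C6 and O9-C7. C8-S3 drops to a single bond, and C6-C7 drops to a single bond. The changed group sits directly on C6 on both sides, an atom whose bonds change: on the left an alkene carbon, on the right a ring carbon.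

Neither the kind of energy nor the level changes: each number is an electronic reaction energy at B3LYP-D3(BJ)/def2-SVP; two reaction energies within 1.0 kcal/mol of each other are too close to call; otherwise the more negative one is named as the lower; structures are not part of the comparison: reactants and products are the gas-phase ones in both media; either member's reaction energy is a difference between the separate, relaxed molecules of the two sides: right-hand side less left-hand side.

The reaction energies in the gas phase are -46.4 kcal/mol (the carbamoyl member) and -40.5 kcal/mol (the formyl member): a difference of 5.9 kcal/mol, and the carbamoyl member lies lower.

In a conductor-like polarizable continuum model of toluene the reaction energy of the carbamoyl member is -43.5 kcal/mol and that of the formyl member -38.7 kcal/mol, so that the carbamoyl member lies 4.8 kcal/mol lower.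

Run the formyl member's reaction forwards and the carbamoyl member's backwards, on paper: the energy of that exchange is the formyl member's reaction energy less the carbamoyl member's.

As the medium changes, the carbamoyl member's reaction energy shifts by +2.9 kcal/mol, the formyl member's by +1.8 kcal/mol; that takes the difference from +5.9 kcal/mol to +4.8 kcal/mol: a change of 1.1 kcal/mol.

The count for this class covers 480 pairs built from 376 reactions: signs aside, the median is 1.8 kcal/mol for a reaction energy's shift and 0.3 kcal/mol for a difference's change, and 0.5 kcal/mol bounds the change in eight pairs out of ten; a lower member is named in the gas phase in 374 pairs; in the conductor-like model of toluene that member stays lower in 364, gives way in none, and the call is too close in 10; that count includes this pair.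

For one more pair from the class, carry the difference in the gas phase over unchanged; eight times out of ten the difference in the conductor-like model of toluene lies within 0.5 kcal/mol of that; the lower member stays the lower in 364 of 374 pairs that can be ranked; one reaction energy alone shifts by 1.8 kcal/mol in the median, at least double the 0.3 kcal/mol of a difference; agreement between the two settings is counted; the accuracy of the continuum model is a separate matter.

This pair's own difference changes by 1.1 kcal/mol between the two settings, outside the rule's 0.5 kcal/mol; and the carbamoyl member keeps the lower reaction energy from the gas phase to the conductor-like model of toluene.

How often such an estimate holds was counted on some computed cases of the class; for further cases it may hold less often.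

A basis as small as def2-SVP describes oxidised sulfur poorly. With the geometries unchanged, a better level, ωB97M-V/def2-TZVP, gives gas-phase reaction energies of -36.4 kcal/mol for the carbamoyl member and -32.5 kcal/mol for the formyl member.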